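In `CCC[NH2+:5][BH3-:9].CC(C)(F)[CH:1]=[O:4]>>CCC[NH:5][BH2:9].CC(C)(F)[CH2:1][OH:4]`, the drawing fixes the groups around the reacting atoms. N5 carries a propyl chain, H5, one further hydrogen and a formal positive charge; it is joined to B9, which carries three hydrogens, H9 among them, and a formal negative charge. In the second molecule the reacting unit is a formyl group: C1 bears one hydrogen and is double-bonded to O4, and the saturated carbon next to C1 carries a fluorine atom and two methyl groups. The drawing gives connections and formal charges alone; the timing of the changes stands outside it. Two hydrogens move between the molecules, one from boron and one from nitrogen. H9 passes from B9 to C1: B9-H9 breaks and H9-C1 forms. H5 passes from N5 to O4: H5-N5 breaks and H5-O4 forms. C1-O4 drops to a single bond. On the product side, C1 bears two hydrogens and O4 one, an alcohol end; N5 bears one hydrogen, B9 two, and neither carries a formal charge.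

For this reaction's class there is a card (the numbers of one class's reactions, counted together), made from 41 reactions that we computed ourselves; as drawn, each is a transfer of two hydrogens from an amine borane to a carbonyl group; they all pair ammonia borane with an aldehyde whose formyl group stands on a saturated carbon, or a ketone, or an amine borane with formaldehyde, an aldehyde whose formyl group stands on a saturated carbon, or a ketone; their size: 8 to 11 non-hydrogen atoms in all. All energies here are electronic, at ωB97M-V/def2-TZVP//B3LYP-D3(BJ)/def2-SVP in the gas phase, and a barrier is measured from the separated molecules. With 3.4 kcal/mol as their median, eight of ten of the card's barriers fall between 1.3 kcal/mol and 7.8 kcal/mol. Tried on its own members, each left out in turn, the median of the others misses the calculated barrier by 2.3 kcal/mol on the mean; 46% of these estimates lie within two kcal/mol. For this reaction, left out of the count, the card says 3.6 kcal/mol. Calculated, this reaction's barrier is 2.2 kcal/mol. Held against the range that eight in ten of the card's barriers fill, this barrier lies inside it. The estimate missed by 1.4 kcal/mol, too high; that is smaller than the card's mean error of 2.3 kcal/mol. At the saddle point, eight of ten of the card's reactions show H5-O4 at 1.31 Å to 1.44 Å; estimate 1.38 Å, calculation 1.42 Å; eight of ten of the card's reactions show H9-C1 at 1.37 Å to 1.42 Å; estimate 1.40 Å, calculation 1.38 Å; eight of ten of the card's reactions show H5-N5 at 1.11 Å to 1.18 Å; estimate 1.14 Å, calculation 1.12 Å; eight of ten of the card's reactions show B9-H9 at 1.35 Å to 1.38 Å; estimate 1.36 Å, calculation 1.37 Å.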